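Look at the open chain first, `N/[CH:3]=[C:1](N)/[C:4](N)=[N:5]\O`, and read off what sits where. C3 is a carbon with one hydrogen and an amino group, drawn with a double bond to C1. C1 carries an amino group of its own and is joined by a single bond to C4. C4 bears the third amino group and is drawn with a double bond to N5, and N5 carries a hydroxyl group. So you have four atoms in a row, C3, C1, C4, N5, with two double bonds drawn between them.

What must happen to reach `N[C@H:3]1[N:5](O)[C:4](N)=[C:1]1N`? The ends of the row meet: C3-N5 forms, and a ring of four atoms closes. C1-C3 drops to a single bond, C4-C1 rises to a double bond, and C4-N5 drops to a single bond.

What would you guess from the drawings alone? A forecaster who saw only the structures expected the ring closure to be a single motion with one saddle point and no resting place on the way. The forecaster reasoned that the three amino groups stabilize the open chain and that this stabilization would be given up in the small ring. It reasoned that the closed product should therefore lie above the open chain in energy, and it expected a transition state placed toward the product side on that ground. The forecaster argued that the stabilized reactant would add to the forward cost, while it thought that the nitrogen end would trim that cost a little.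

Now walk along the path. Two conventions before we start: barriers are counted from the minimum at the reactant end of the path; unless something else is named they are given in electronic energy, in the gas phase, at B3LYP-D3(BJ)/def2-SVP; by bond order is meant the Wiberg bond order in the IAO basis, by charge the IAO charge.

Keep your eye on the gap between the two ends of the chain. On the way to the top the calculation finds that 25% into the stretch of the path in which the bonds change, the electronic energy at B3LYP-D3(BJ)/def2-SVP in the gas phase stands at 45.9 kcal/mol above the minimum at the reactant end of the path; C3-N5 is 2.40 Å long (bond order 0.21).

Where is the top? According to the calculation, the transition state comes at 49% of the stretch of the path in which the bonds change. On its placement: the blind forecast that the transition state would be late does not hold: judged by how far the bond changes have come, the transition state is central.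

How high is that top? The calculation gives a 51.2 kcal/mol barrier in electronic energy above the minimum at the reactant end of the path at B3LYP-D3(BJ)/def2-SVP in the gas phase. Beside it stands a 50.7 kcal/mol barrier in electronic energy above the minimum at the reactant end of the path at ωB97M-V/def2-TZVP//B3LYP-D3(BJ)/def2-SVP in the gas phase. On the height: the blind forecast of 36.0 kcal/mol for the barrier in electronic energy above the minimum at the reactant end of the path at B3LYP-D3(BJ)/def2-SVP in the gas phase came out 15.2 kcal/mol too low.

Next, look at the same pair of atoms near the product end of the stretch, where the calculation finds that 98% into the stretch of the path in which the bonds change, the electronic energy at B3LYP-D3(BJ)/def2-SVP in the gas phase stands at 38.3 kcal/mol above the minimum at the reactant end of the path; C3-N5 is 1.65 Å long (bond order 0.81).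

And the course of the path as a whole? Here the blind forecast that the path would run in one stage holds: the path runs in one stage.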